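In `NC(=O)[N:7](N)[CH2:2][CH2:4]O>>[H]/[C-:2]=[N+:7](\N)C(N)=O.O[CH3:4]` a hydroxyl group sits on C4, and C2 next to it bears N7 and two hydrogens, one of them H2. The reactant is a urea: N7 is one of its two nitrogens, and it also carries an amino group and the two-carbon chain of C2 and C4.

The class of this step gathers steps that start from one molecule, drawn from two public data sets and recomputed alike, in each of which, as here, a carbon-hydrogen bond forms, a carbon-carbon bond breaks, a carbon-hydrogen bond breaks and a carbon-nitrogen single bond becomes a double bond. Of a structure only the changing bonds, and which of them have an atom in common, decide on membership; 10 non-hydrogen atoms is the largest member's size.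

Which bonds change between the named atoms? C2-H2 breaks and C4-H2 forms, which carries H2 from C2 to C4. In the same step C2-C4 breaks, which splits the two-carbon chain, and C2-N7 rises to a double bond.

What shape do the reacting atoms take at the saddle point? Three of the four named atoms, C2, C4 and H2, form a ring there, and N7 lies outside it.

What comes out of the step? Two molecules part. `[CH3:4]O` is methanol, in which C4 bears three hydrogens, the former H2 among them, and the hydroxyl group. In `[H]/[C-:2]=[N+:7](\N)C(N)=O` C2 bears one hydrogen and a formal negative charge, and N7, now doubly bonded to C2, bears a formal positive charge.

Barriers from the minimum at the reactant end of the path, in electronic energy, in the gas phase, on geometries optimised at B3LYP-D3(BJ)/def2-SVP. From B3LYP-D3(BJ)/def2-SVP to ωB97M-V/def2-TZVP this step's barrier goes from 83.0 kcal/mol to 88.7 kcal/mol: by +5.7 kcal/mol. Eight of ten of the 94 steps of its class computed alike show a move between +0.8 kcal/mol and +9.3 kcal/mol, with a median of +5.3 kcal/mol: this step lies inside that span. For a next step computed alike expect the barrier at ωB97M-V/def2-TZVP within 4.5 kcal/mol of its barrier at B3LYP-D3(BJ)/def2-SVP plus the class's median: of the steps counted, eight of ten or more bear that out. Taken as it is, this step's barrier at B3LYP-D3(BJ)/def2-SVP misses the one at ωB97M-V/def2-TZVP by 5.7 kcal/mol; the class's median added gives a sum of 88.3 kcal/mol, 0.4 kcal/mol away: within the allowance. This step belongs to the 94 steps counted.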